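Notes to self on the isopropyl shift in `CC(C)C(N)(O)NC=O`. The forecaster saw the two drawn structures, the list of bonds that change, and the level and medium asked for. It saw no energy, no geometry and no bond order from the calculation.

What the drawings say, for reference: `C[CH:3](C)[C:4](N)([OH:7])[NH:1][CH:10]=[O:5]>>C[CH:3](C)[CH:10]([OH:5])[NH:1][C:4](N)=[O:7]`. The isopropyl carbon C3 sits on C4, which also carries an amino group, the hydroxyl oxygen O7 and the nitrogen N1. N1 bears the formyl group, C10 with O5. In the product `C[CH:3](C)[CH:10]([OH:5])[NH:1][C:4](N)=[O:7]` the isopropyl carbon has moved. C3-C4 breaks and C10-C3 forms. The hydroxyl hydrogen moves as well: O7-H7 breaks and O5-H7 forms. C4-O7 rises to a double bond, and C10-O5 drops to a single bond. The reacting atoms make a ring of six atoms at the saddle point.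

Now the forecast, condensed. The forecaster reasoned that the carbon shift would be the bottleneck of the step. It argued that a migrating carbon should get poorer orbital overlap than a migrating hydrogen would. The forecaster pictured C3 roughly midway between C4 and C10, and it thought both partial bonds would be long and weak. The forecaster inferred a high barrier from that, counted from the reactant minimum. For the geometry it expected C3-C4 to be stretched substantially. The forecaster thought the hydrogen relay from O7 to O5 would be comfortable, and it expected O7-H7 to be only moderately elongated, since the hydrogen transfer should trail the heavy atoms slightly. The forecaster judged the bond changes to be roughly midway, and it guessed a central transition state.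

On to the calculation, geometry to start with. The carbon bond that has to go starts out ordinary, with C3-C4 measuring 1.56 Å at the reactant end of the path. The optimised saddle point has C3-C4 measuring 2.28 Å at the transition state. The forecast of 2.15 Å for C3-C4 came out 0.13 Å too short, which counts as a hit. The new carbon bond is there too, with C10-C3 measuring 2.21 Å.

Then the hydroxyl hydrogen. The starting minimum has O7-H7 measuring 0.98 Å at the reactant end of the path. At the top of the path I find O7-H7 measuring 1.01 Å at the transition state, and on the receiving side O5-H7 measuring 1.68 Å. On the hydroxyl bond, the forecast of 1.15 Å for O7-H7 came out 0.14 Å too long, which counts as a hit.

Energy next, and the convention needs writing down once: what follows is electronic energy at M06-2X/def2-TZVP on geometries from B3LYP-D3(BJ)/def2-SVP in the gas phase wherever nothing else is named, with each barrier counted from the minimum at the reactant end of the path. To see what the choice of functional does, note that keeping the structures of the saddle point and of the minima on both sides as B3LYP-D3(BJ)/def2-SVP gave them, the barrier in electronic energy above the minimum at the reactant end of the path in the gas phase is 72.3 kcal/mol at B3LYP-D3(BJ)/def2-SVP, 76.4 kcal/mol at ωB97M-V/def2-TZVP and 76.6 kcal/mol at M06-2X/def2-TZVP. The number to remember for this step is a 76.6 kcal/mol barrier in electronic energy above the minimum at the reactant end of the path at M06-2X/def2-TZVP//B3LYP-D3(BJ)/def2-SVP in the gas phase. The blind forecast of 50.0 kcal/mol for the barrier in electronic energy above the minimum at the reactant end of the path at M06-2X/def2-TZVP//B3LYP-D3(BJ)/def2-SVP in the gas phase came out 26.6 kcal/mol too low. For the two ends of the path the same treatment yields a reaction energy of -9.1 kcal/mol in electronic energy between the minima at the two ends of the path at M06-2X/def2-TZVP//B3LYP-D3(BJ)/def2-SVP in the gas phase.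

Finally, how far each bond has come at the saddle point. A word on definitions: the charges are IAO charges and the bond orders are of Wiberg's kind, in the IAO basis, at B3LYP-D3(BJ)/def2-SVP. For the carbon pair, C3-C4 has covered 68% of the way to its product bond order at the transition state, and C10-C3 has covered 36% of the way to its product bond order. For the hydrogen pair, O7-H7 has covered 10% of the way to its product bond order, and O5-H7 has covered 8% of the way to its product bond order. The overall figure: on average the four forming and breaking bonds stand at 30% of their change in bond order. As for the sequence of events, along the path O7-H7 lags behind C3-C4, and along the path O7-H7 and O5-H7 change together. The path runs in one stage. Regarding where the saddle point lies on the path, the blind forecast that the transition state would be central does not hold: the saddle point is early.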